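`F[B:5](F)[CH2:3]/[CH:7]=[CH:2]/C1CCC1`

Look at what hangs on the reacting atoms. Boron B5 carries two fluorines and sits on the methylene carbon C3. C3 is bonded to C7, and C7 is double-bonded to C2. C2 carries one hydrogen and the cyclobutyl ring. The reaction as drawn is `F[B:5](F)[CH2:3]/[CH:7]=[CH:2]/C1CCC1>>F[B:5](F)[C@H:2](C1CCC1)[CH:7]=[CH2:3]`. The step drawn here, read from left to right, is a 1,3-borotropic shift of an allylboron compound. Comparing the two sides, B5-C2 forms and B5-C3 breaks, while C3-C7 rises to a double bond and C7-C2 drops to a single bond. Boron ends up on C2, next to the cyclobutyl ring, and C3 becomes a terminal methylene group.

From these structures one would expect boron to walk across the allyl unit in a single cyclic event, with its empty orbital engaging both ends at once. The forecaster reasoned that the two boron bonds would then change together. The forecaster concluded that the path should run in one stage, with no hidden intermediate. The forecaster argued that the two fluorines would feed lone-pair density into boron and make it a weaker acceptor, and that this would raise the barrier. The forecaster expected a mildly uphill step, since boron would land on a secondary carbon and the alkene would become terminal. That should shift the transition state toward the product side and make it late. The forecaster inferred a barrier height from the weakened acceptor and the uphill balance.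

Now follow the atoms along the calculated path. Here the level is B3LYP-D3(BJ)/def2-SVP in the gas phase, energies are told in electronic energy and a barrier is measured from the minimum at the reactant end of the path, save where something else is named. The charges are IAO charges and the bond orders are of Wiberg's kind, in the IAO basis. On the climb, watch B5 between C3 and C2. 27% into the stretch of the path in which the bonds change, the electronic energy at B3LYP-D3(BJ)/def2-SVP in the gas phase stands at 16.9 kcal/mol above the minimum at the reactant end of the path; B5-C2 is 2.33 Å long (bond order 0.15), B5-C3 is 1.58 Å long (0.91).

Where does the transition state lie on this path? The transition state is reached at 60% of the stretch of the path in which the bonds change. The blind forecast that the transition state would be late does not hold: early or late is judged here by the bond orders: on average the two forming and breaking bonds have come 52% of their way at the transition state (early under 40%, late over 60%), which makes it central; the place on the way, in per cent of the stretch, is a second measure.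

For the height of that top, the calculation gives a barrier that comes to 31.3 kcal/mol above the minimum at the reactant end of the path, in electronic energy at ωB97M-V/def2-TZVP//B3LYP-D3(BJ)/def2-SVP in the gas phase. The path itself carries a barrier that comes to 31.8 kcal/mol above the minimum at the reactant end of the path, in electronic energy at B3LYP-D3(BJ)/def2-SVP in the gas phase. The blind forecast of 22.0 kcal/mol for the barrier in electronic energy above the minimum at the reactant end of the path at B3LYP-D3(BJ)/def2-SVP in the gas phase came out 9.8 kcal/mol too low.

Do the two bonds on boron move in concert, or one after the other? B5-C2 has made half of its change by 56% of the stretch of the path in which the bonds change, and B5-C3 has made half of its change by 61% of that stretch. The blind forecast that the two bonds would change together along the path is left without a verdict here. As for the shape of the path, the forecast that the path would run in one stage holds: the path runs in one stage.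

On the far side of the top, look again at B5, C2 and C3. 99% into the stretch of the path in which the bonds change, the electronic energy at B3LYP-D3(BJ)/def2-SVP in the gas phase stands at 13.3 kcal/mol above the minimum at the reactant end of the path; B5-C2 is 1.57 Å long (bond order 0.91), B5-C3 is 2.50 Å long (0.10). The point at 99% of that stretch is not the path's end: its energy stands 10.7 kcal/mol above the minimum at the product end of the path. The calculation gives a 2.6 kcal/mol reaction energy between the minima at the two ends of the path, in electronic energy at B3LYP-D3(BJ)/def2-SVP in the gas phase.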